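Bonds to make and break in `O=[S:9]1(=O)[CH2:3][CH:7]=[CH:1][C@@H:8]1c1ccccc1Cl>>O=[S:9]=O.Clc1ccccc1/[CH:8]=[CH:1]/[CH:7]=[CH2:3]`: C3-S9 and C8-S9 break, C3-C7 rises to a double bond, C1-C8 rises to a double bond, and C7-C1 drops to a single bond. Note to self: no new connection between atoms appears anywhere. The four carbons C3, C7, C1 and C8 are a connected chain in the reactant and stay one in the product; what changes along that chain is where the double bonds stand.

Reactant, `O=[S:9]1(=O)[CH2:3][CH:7]=[CH:1][C@@H:8]1c1ccccc1Cl`: a five-membered ring made of S9 and those four carbons. Sulfur carries two oxo groups and two ring carbons, so this is a cyclic sulfone. C3 is a methylene attached to sulfur. C7 and C1 are the ring's alkene carbons. C8 is the stereocentre, carrying one hydrogen, S9, C1 and the ortho-chlorophenyl group. The two bonds to S9 are different as drawn: one goes to a carbon with two hydrogens, the other to the carbon with the aryl group.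

Products: sulfur leaves with its two oxygens as `O=S=O`, and the carbons remain as the open-chain diene `[CH2:3]=[CH:7]/[CH:1]=[CH:8]/c1ccccc1Cl`. C3 is now the methylene end of that diene, double-bonded to C7. The stereocentre at C8 is gone in the drawn diene: C8 there has one hydrogen, the aryl group and a double bond to C1. The C1-C8 double bond is drawn trans, with the aryl group and C7 on opposite sides. All of this is one step, with one saddle point between the ring and the two products.

Next question: how high is that saddle point?

Each number in a solvent rests on single points at the gas-phase geometries, in electronic energy at B3LYP-D3(BJ)/def2-SVP, and is set against the gas phase; the barrier is counted from the minimum at the reactant end of the path; up to 0.5 kcal/mol counts as about the same. The calculation gives this extrusion a barrier of 15.4 kcal/mol in the gas phase. In acetonitrile the conductor-like model raises the barrier by 1.2 kcal/mol and SMD raises it by 1.0 kcal/mol. In toluene the conductor-like model raises the barrier by 0.7 kcal/mol and SMD raises it by 0.3 kcal/mol: the second counts as about the same as in the gas phase. In the conductor-like model the barrier comes out about the same in acetonitrile and in toluene: 0.5 kcal/mol apart. By charge is meant the IAO charge. The labelled atoms as drawn are S9 and the ring carbons C3, C7, C1 and C8: at them C3-S9 and C8-S9 break, C3-C7 and C1-C8 rise to double bonds, and C7-C1 drops to a single bond. At the transition state the labelled atoms bear 0.60 e less charge, signs aside, than at the reactant end of the path. In every 100 steps computed alike whose labelled atoms bear over 0.10 e less charge, signs aside, at the transition state, acetonitrile in the conductor-like model lowers the barrier in 31, raises it in 33 and leaves it about the same in 36: this step belongs to the 33 with the higher barrier; in SMD acetonitrile raises this step's barrier. With the geometries unchanged, a better level, ωB97M-V/def2-TZVP, gives this step a gas-phase barrier of 28.8 kcal/mol.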